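On the reacting atoms of `C=N[C@@H:2]1[CH-:6][N+:3]1=[CH2:7]>>C=N/[CH:2]=[CH:6]\[N:3]=[CH2:7]` sit two groups: C2 carries an imine nitrogen with its terminal methylene, and N3 carries the methylene carbon C7 through a double bond. In this step a carbon-nitrogen bond breaks and a carbon-carbon single bond becomes a double bond; the steps of its class, steps that start from one molecule, taken from a public data set and computed anew, all share this pattern of bonds between the same elements. The class takes in which changing bonds share an atom and leaves out all else in a structure; in size the members go up to 10 non-hydrogen atoms. The reactant `C=N[C@@H:2]1[CH-:6][N+:3]1=[CH2:7]` is a neutral molecule built on a three-membered ring of C2, C6 and N3. C2 is the stereocentre of the drawing and bears one hydrogen beside the imine nitrogen outside the ring. C6 bears one hydrogen and the formal negative charge. N3 bears the formal positive charge and is bonded to C2, C6 and C7, with no hydrogen of its own. The two formal charges stand on neighbouring ring atoms. C2 is the one carbon bonded to both nitrogens. C2-N3 breaks, which opens the ring, and C2-C6 rises to a double bond. The product `C=N/[CH:2]=[CH:6]\[N:3]=[CH2:7]` is an open chain of six heavy atoms in which C2 and C6 are new double-bond partners, each with one hydrogen, and the two nitrogens stand cis across that bond as drawn. Its formal charges are gone, with N3 bonded to C6 and C7 alone. In this class one molecule passes through the saddle point; level, geometries and harmonic frequencies: B3LYP-D3(BJ)/def2-SVP; an ideal gas, 298.15 K, 1 atm; barriers count from the minimum at the reactant end of the path. A free energy of activation holds more than the electronic barrier: the changes in zero-point energy and thermal enthalpy, and the entropy change times minus the temperature. This step's barrier is 7.1 kcal/mol in electronic energy and 6.2 kcal/mol in free energy: a correction of -0.9 kcal/mol. -1.0 kcal/mol is the median correction over 74 of the class's steps, and -1.6 kcal/mol to -0.5 kcal/mol holds four in five of them; the step told here lies inside that range. For a further step of the class: its electronic barrier less 1.0 kcal/mol, margin 0.6 kcal/mol: enough in at least four of five counted steps. For this step the median correction gives 6.1 kcal/mol, the computed barrier 6.2 kcal/mol: a gap of 0.1 kcal/mol, inside the margin.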